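`Cl[C:2]([CH:1]=[CH2:7])=[CH2:8].CSC1=CC(=O)[CH:9]=[CH:3]C1=O`

A chlorine sits on C2 and a ring carbonyl group stands next to each of C9 and C3 in the step as drawn: `Cl[C:2]([CH:1]=[CH2:7])=[CH2:8].CSC1=CC(=O)[CH:9]=[CH:3]C1=O>>CSC1=CC(=O)[C@@H:9]2[CH2:7][CH:1]=[C:2](Cl)[CH2:8][C@@H:3]2C1=O`. In the chlorinated partner, C2 is an inner carbon that carries the methylene end C8, and the other inner carbon, C1, carries the methylene end C7. In the ring partner, C9 and C3 are joined by a double bond, and the methylthio group stands on the ring's other double bond.

As drawn, from left to right, this step is a Diels-Alder reaction.

Two bonds form, C7-C9 and C8-C3. C9-C3 drops to a single bond, as do C7-C1 and C2-C8, while C1-C2 rises to a double bond, and the chlorine stays on C2.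

The forecaster reasoned that the two carbonyl groups would lower the empty orbital on C9 and C3. It thought the methylthio group would slightly temper that activation by pushing electron density into the ring. The forecaster judged the chlorine a weak substituent that should leave the diene reasonably nucleophilic. It concluded that the step should be fairly easy. The forecaster reasoned that trading two pi bonds for two sigma bonds should make the step exothermic. It expected the lost conjugation of one ring double bond to give some of that energy back.

To put numbers on all this, the level is ωB97M-V/def2-TZVP//B3LYP-D3(BJ)/def2-SVP in the gas phase, the energies are given in electronic energy and a barrier is counted from the separated molecules, unless something else is named. The calculation gives a barrier of 13.4 kcal/mol in electronic energy above the separated molecules at ωB97M-V/def2-TZVP//B3LYP-D3(BJ)/def2-SVP in the gas phase. The blind forecast of 15.0 kcal/mol for the barrier in electronic energy above the separated molecules at ωB97M-V/def2-TZVP//B3LYP-D3(BJ)/def2-SVP in the gas phase lies 1.6 kcal/mol over the calculated value and counts as a hit.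

That is one way of quoting the climb over this saddle point. Zero-point vibrations bring us to a barrier of 15.0 kcal/mol in electronic energy with zero-point energy above the separated molecules at ωB97M-V/def2-TZVP//B3LYP-D3(BJ)/def2-SVP in the gas phase. The enthalpy of activation is the heat taken up at constant pressure on going from the separated molecules to the saddle point. Next comes a barrier of 14.3 kcal/mol in enthalpy above the separated molecules at ωB97M-V/def2-TZVP//B3LYP-D3(BJ)/def2-SVP in the gas phase. The step to free energy gives a barrier of 28.8 kcal/mol in free energy (harmonic, 1 atm) above the separated molecules at ωB97M-V/def2-TZVP//B3LYP-D3(BJ)/def2-SVP in the gas phase. The low-mode treatment gives a barrier of 29.5 kcal/mol in free energy (low modes after Grimme, 1 atm) above the separated molecules at ωB97M-V/def2-TZVP//B3LYP-D3(BJ)/def2-SVP in the gas phase. A change of standard state leaves a barrier of 26.9 kcal/mol in free energy (harmonic, 1 M) above the separated molecules at ωB97M-V/def2-TZVP//B3LYP-D3(BJ)/def2-SVP in the gas phase. With the low modes treated that way, the figure is a barrier of 27.6 kcal/mol in free energy (low modes after Grimme, 1 M) above the separated molecules at ωB97M-V/def2-TZVP//B3LYP-D3(BJ)/def2-SVP in the gas phase.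

Now keep the structures and change the method. Level after level on the same structures (the saddle point and the minima on both sides, from B3LYP-D3(BJ)/def2-SVP), the barrier in electronic energy above the separated molecules in the gas phase reads 5.9 kcal/mol at B3LYP-D3(BJ)/def2-SVP, 10.2 kcal/mol at M06-2X/6-311+G(d,p), 9.9 kcal/mol at M06-2X/6-31G(d), 12.8 kcal/mol at ωB97X-D/6-311+G(d,p) and 13.4 kcal/mol at ωB97M-V/def2-TZVP. Taken against the geometry's own level, from B3LYP-D3(BJ)/def2-SVP to M06-2X/6-31G(d)//B3LYP-D3(BJ)/def2-SVP the barrier, counted from the separated molecules, rises by 4.0 kcal/mol; both barriers are in electronic energy in the gas phase. In the next pairing, from B3LYP-D3(BJ)/def2-SVP to M06-2X/6-311+G(d,p)//B3LYP-D3(BJ)/def2-SVP the barrier, counted from the separated molecules, rises by 4.3 kcal/mol; both barriers are in electronic energy in the gas phase. In the last pairing, from B3LYP-D3(BJ)/def2-SVP to ωB97X-D/6-311+G(d,p)//B3LYP-D3(BJ)/def2-SVP the barrier, counted from the separated molecules, rises by 6.9 kcal/mol; both barriers are in electronic energy in the gas phase.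

That leaves where the step leads. The path ends with a reaction energy that comes to -41.0 kcal/mol in electronic energy between the minima at the two ends of the path at ωB97M-V/def2-TZVP//B3LYP-D3(BJ)/def2-SVP in the gas phase. The geometry's own level has a reaction energy that comes to -36.8 kcal/mol in electronic energy between the minima at the two ends of the path at B3LYP-D3(BJ)/def2-SVP in the gas phase. The step also has a reaction energy that comes to -45.8 kcal/mol in electronic energy between the separate, relaxed molecules of the two sides at ωB97M-V/def2-TZVP//B3LYP-D3(BJ)/def2-SVP in the gas phase. The blind forecast of -32.0 kcal/mol for the reaction energy in electronic energy between the separate, relaxed molecules of the two sides at ωB97M-V/def2-TZVP//B3LYP-D3(BJ)/def2-SVP in the gas phase lies 13.8 kcal/mol over the calculated value.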